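`C[O:5][C@@:3]1(COC(F)(F)F)[N:8]=[N:9]1`

A methoxy group, bound through O5, and a trifluoromethoxymethyl group sit on the reacting carbon C3 in `C[O:5][C@@:3]1(COC(F)(F)F)[N:8]=[N:9]1>>C[O:5][C:3]COC(F)(F)F.[N:8]#[N:9]`. The step drawn here, read from left to right, is a loss of dinitrogen from a diazirine to a carbene. The reactant `C[O:5][C:3]1(COC(F)(F)F)[N:8]=[N:9]1` contains a three-membered ring of one carbon and two nitrogen atoms, with a double bond between the two nitrogen atoms. C3 is the ring carbon and carries four bonds: to N8, to N9, to O5 and to the methylene carbon of the side chain. That methylene carbon is bound to an ether oxygen, and this oxygen to the trifluoromethyl group. On the product side stand two separate molecules. One is `C[O:5][C:3]COC(F)(F)F`, in which C3 has two neighbours, O5 and the methylene carbon, and carries no hydrogen. The other is dinitrogen, `[N:8]#[N:9]`, in which N8-N9 is a triple bond. C3-N8 and C3-N9 are gone from the product side, and with them the ring. No pair of atoms unbonded in the reactant is bonded in the products. The drawing shows no formal charge on either side. The comparison is of electronic energies in the gas phase; by reaction energy is meant the difference between the separate, relaxed molecules of the two sides; both levels are run on one set of geometries, from B3LYP-D3(BJ)/def2-SVP. The reaction energy of this step is 2.6 kcal/mol at B3LYP-D3(BJ)/def2-SVP, -4.4 kcal/mol at B3LYP-D3(BJ)/def2-TZVP: the reaction energy shifts by -7.0 kcal/mol; the reaction energy's sign turns between the two levels. Within the class, over 107 counted steps, the shift has its median at -7.9 kcal/mol; -8.5 kcal/mol to -7.2 kcal/mol holds eight of ten; this step is among those counted and lies over that span. On a further step of the class, take 7.9 kcal/mol off the value at B3LYP-D3(BJ)/def2-SVP, and the result estimates that step's reaction energy at B3LYP-D3(BJ)/def2-TZVP, give or take 0.7 kcal/mol, that span's farthest reach from its median; the margin tells how well the one level can stand in for the other in this class, not how accurate either is. For this step the rule yields 2.6 kcal/mol less 7.9 kcal/mol, that is -5.3 kcal/mol; the value computed at B3LYP-D3(BJ)/def2-TZVP is -4.4 kcal/mol; the two values lie 0.9 kcal/mol apart, outside the margin.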